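What can be read off the drawing before any energy is asked for? The azide `CC(C)[N:9]=[N+:2]=[N-:3]` carries an isopropyl group on N9, and its chain runs on through N2 to the terminal N3. The alkene `[CH2:7]=[C:4](C)[N+](=O)[O-]` carries a methyl group and a nitro group on C4, while C7 is a bare methylene end. In the product `CC(C)[N:9]1[N:2]=[N:3][CH2:7][C@:4]1(C)[N+](=O)[O-]` two new bonds have closed a ring. N9-C4 forms and N3-C7 forms, and C4-C7 and N9-N2 each drop to a single bond. The reacting atoms make up a ring of five atoms at the transition state.

How high should the climb be? The forecaster reasoned that the nitro group would pull down the empty orbital of the alkene and that the occupied orbital of the azide would feed into it. It reasoned that this pairing should make the barrier smaller than with a plain alkene. The forecaster expected some extra cost from building a fully substituted carbon at C4 beside the isopropyl group on N9. For the reaction energy the forecaster thought that two pi bonds would be traded for two sigma bonds, that the delocalisation of the azide would be given up, and that the release should be moderate.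

Any number needs its convention stated, and here it is: what follows is electronic energy at ωB97M-V/def2-TZVP on geometries from B3LYP-D3(BJ)/def2-SVP in the gas phase wherever nothing else is named, with each barrier counted from the separated molecules. With that fixed, the saddle point stands at a barrier of 16.4 kcal/mol in electronic energy above the separated molecules at ωB97M-V/def2-TZVP//B3LYP-D3(BJ)/def2-SVP in the gas phase. The blind forecast of 19.0 kcal/mol for the barrier in electronic energy above the separated molecules at ωB97M-V/def2-TZVP//B3LYP-D3(BJ)/def2-SVP in the gas phase was 2.6 kcal/mol too high. On the energy of the whole step, the blind forecast of -22.0 kcal/mol for the reaction energy in electronic energy between the separate, relaxed molecules of the two sides at ωB97M-V/def2-TZVP//B3LYP-D3(BJ)/def2-SVP in the gas phase was 9.9 kcal/mol too high.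

Is that the only barrier one may quote for this saddle point? The kind of energy has to be known next. Zero-point energy is the vibrational energy that a molecule keeps even in its lowest vibrational state. For that correction, going from electronic energy to electronic energy with zero-point energy at B3LYP-D3(BJ)/def2-SVP in the gas phase raises the barrier, counted from the separated molecules, by 1.2 kcal/mol. For the enthalpy, going from electronic energy to enthalpy at B3LYP-D3(BJ)/def2-SVP in the gas phase moves the barrier, counted from the separated molecules, by 0.6 kcal/mol, which counts as about the same. What does the free energy do? In the harmonic treatment, going from electronic energy to free energy (harmonic, 1 atm) at B3LYP-D3(BJ)/def2-SVP in the gas phase raises the barrier, counted from the separated molecules, by 14.8 kcal/mol. With the low modes treated after Grimme and the standard state changed, the calculation arrives at a barrier of 29.5 kcal/mol in free energy (low modes after Grimme, 1 M) above the separated molecules at ωB97M-V/def2-TZVP//B3LYP-D3(BJ)/def2-SVP in the gas phase.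

From where is the count taken? The two partners can form a complex, and that is a second starting point. Counted from it, the same saddle point has a barrier of 22.7 kcal/mol in electronic energy above the complex of the two partners at ωB97M-V/def2-TZVP//B3LYP-D3(BJ)/def2-SVP in the gas phase.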